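`c1ccc([C:8](/[CH:6]=[CH:2]\[CH:3]=[CH2:7])=[CH2:1])cc1`

One new bond has to be made: C7-C1 forms between the two methylene ends of the triene `c1ccc([C:8](/[CH:6]=[CH:2]\[CH:3]=[CH2:7])=[CH2:1])cc1`. No bond breaks outright. C7-C3, C2-C6 and C8-C1 each drop to a single bond, while C3-C2 and C6-C8 each rise to a double bond. C7 is joined to C1, so a ring closes, and the product `c1ccc([C:8]2=[CH:6][CH:2]=[CH:3][CH2:7][CH2:1]2)cc1` is a six-membered ring that carries the phenyl group on C8.

How high is the saddle point of this ring closure, and does the answer depend on the kind of energy in which it is quoted? A convention comes before any number: barriers are counted from the reactant at its lowest located minimum; unless something else is named they are given in electronic energy, in the gas phase, at ωB97M-V/def2-TZVP//B3LYP-D3(BJ)/def2-SVP.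

What is the bare climb? The calculation finds a 27.1 kcal/mol barrier in electronic energy above the reactant at its lowest located minimum at ωB97M-V/def2-TZVP//B3LYP-D3(BJ)/def2-SVP in the gas phase.

What does the zero-point energy do to it? As for this correction, going from electronic energy to electronic energy with zero-point energy at B3LYP-D3(BJ)/def2-SVP in the gas phase moves the barrier, counted from the reactant at its lowest located minimum, by 0.1 kcal/mol, which counts as about the same.

What comes next on the ladder? The enthalpy of activation is the difference in heat content between the saddle point and the reactant, that is, the electronic climb with the zero-point and thermal terms of both structures included. For this ring closure the result is a 26.3 kcal/mol barrier in enthalpy above the reactant at its lowest located minimum at ωB97M-V/def2-TZVP//B3LYP-D3(BJ)/def2-SVP in the gas phase.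

What is the figure once the step is taken to free energy? With every vibration treated as harmonic, the saddle point stands for a 28.0 kcal/mol barrier in free energy (harmonic, 1 atm) above the reactant at its lowest located minimum at ωB97M-V/def2-TZVP//B3LYP-D3(BJ)/def2-SVP in the gas phase.

Does the standard state matter for a step in which one molecule turns into one molecule? Computed for the other standard state, the same saddle point means a 28.0 kcal/mol barrier in free energy (harmonic, 1 M) above the reactant at its lowest located minimum at ωB97M-V/def2-TZVP//B3LYP-D3(BJ)/def2-SVP in the gas phase.

What remains is the handling of the low modes. With that treatment the ring closure has a 27.7 kcal/mol barrier in free energy (low modes after Grimme, 1 atm) above the reactant at its lowest located minimum at ωB97M-V/def2-TZVP//B3LYP-D3(BJ)/def2-SVP in the gas phase.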